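What do people mean when they quote "the barrier" of a step, given that one saddle point seems to carry several numbers?

The bond to be made in `CCOc1ccc(/[C:2]([N:5]=[N+:3]=[N-:9])=[N:8]\C)cc1>>CCOc1ccc(-[c:2]2[n:5][n:3][n:9][n:8]2C)cc1` is N8-N9, and none is broken outright; C2-N5 gains double-bond character, while N8-C2, N3-N5 and N3-N9 give up double-bond character. The product carries a five-membered ring of one carbon and four nitrogens. As drawn, from left to right, this step is an azide-tetrazole ring closure.

Two things are open. How high is the saddle point between these two ends? And how many numbers can that height take, once the kind of energy, the level and the medium are allowed to change?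

To have one place to begin, we fix a convention: energies are given in electronic energy at ωB97M-V/def2-TZVP//B3LYP-D3(BJ)/def2-SVP in the gas phase, unless something else is named, and a barrier is counted from the reactant at its lowest located minimum. The calculation finds a barrier in electronic energy above the reactant at its lowest located minimum at ωB97M-V/def2-TZVP//B3LYP-D3(BJ)/def2-SVP in the gas phase that comes to 13.7 kcal/mol.

Now keep the same saddle point and change the kind of energy. The first change brings a barrier in electronic energy with zero-point energy above the reactant at its lowest located minimum at ωB97M-V/def2-TZVP//B3LYP-D3(BJ)/def2-SVP in the gas phase that comes to 13.3 kcal/mol. The enthalpy of activation is the heat taken up at constant pressure in going from the reactant to the saddle point. For this step the next entry is a barrier in enthalpy above the reactant at its lowest located minimum at ωB97M-V/def2-TZVP//B3LYP-D3(BJ)/def2-SVP in the gas phase that comes to 12.8 kcal/mol. Then the step carries a barrier in free energy (harmonic, 1 atm) above the reactant at its lowest located minimum at ωB97M-V/def2-TZVP//B3LYP-D3(BJ)/def2-SVP in the gas phase that comes to 14.0 kcal/mol. The low modes can be handled in another way, and the saddle point then shows a barrier in free energy (low modes after Grimme, 1 atm) above the reactant at its lowest located minimum at ωB97M-V/def2-TZVP//B3LYP-D3(BJ)/def2-SVP in the gas phase that comes to 13.8 kcal/mol. The standard state is the remaining choice: here we have a barrier in free energy (low modes after Grimme, 1 M) above the reactant at its lowest located minimum at ωB97M-V/def2-TZVP//B3LYP-D3(BJ)/def2-SVP in the gas phase that comes to 13.8 kcal/mol, and beside it a barrier in free energy (harmonic, 1 M) above the reactant at its lowest located minimum at ωB97M-V/def2-TZVP//B3LYP-D3(BJ)/def2-SVP in the gas phase that comes to 14.0 kcal/mol.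

Next, hold the geometries still and change the level. Keeping the structures of the saddle point and of the minima on both sides as B3LYP-D3(BJ)/def2-SVP gave them, the barrier in electronic energy above the reactant at its lowest located minimum in the gas phase is 12.8 kcal/mol at B3LYP-D3(BJ)/def2-SVP, 13.6 kcal/mol at B3LYP-D3(BJ)/def2-TZVP, 16.6 kcal/mol at M06-2X/def2-TZVP, 15.0 kcal/mol at ωB97X-D/def2-TZVP and 13.7 kcal/mol at ωB97M-V/def2-TZVP. Each of these can also be set against the level that supplied the geometries. There, going from B3LYP-D3(BJ)/def2-SVP to B3LYP-D3(BJ)/def2-TZVP//B3LYP-D3(BJ)/def2-SVP, in electronic energy in the gas phase, moves the barrier, counted from the reactant at its lowest located minimum, by 0.8 kcal/mol, which counts as about the same. In the same way, going from B3LYP-D3(BJ)/def2-SVP to M06-2X/def2-TZVP//B3LYP-D3(BJ)/def2-SVP, in electronic energy in the gas phase, raises the barrier, counted from the reactant at its lowest located minimum, by 3.8 kcal/mol. And going from B3LYP-D3(BJ)/def2-SVP to ωB97X-D/def2-TZVP//B3LYP-D3(BJ)/def2-SVP, in electronic energy in the gas phase, raises the barrier, counted from the reactant at its lowest located minimum, by 2.2 kcal/mol.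

Last comes the medium. For acetonitrile, going from the gas phase to a conductor-like polarizable continuum model of acetonitrile at B3LYP-D3(BJ)/def2-SVP, in electronic energy, moves the barrier, counted from the reactant at its lowest located minimum, by 0.6 kcal/mol, which counts as about the same. Its second continuum treatment tells us this: going from the gas phase to the SMD (solvation model based on density) continuum model of acetonitrile at B3LYP-D3(BJ)/def2-SVP, in electronic energy, lowers the barrier, counted from the reactant at its lowest located minimum, by 1.2 kcal/mol. For toluene, going from the gas phase to a conductor-like polarizable continuum model of toluene at B3LYP-D3(BJ)/def2-SVP, in electronic energy, moves the barrier, counted from the reactant at its lowest located minimum, by 0.3 kcal/mol, which counts as about the same. Its second treatment runs the same way: going from the gas phase to the SMD (solvation model based on density) continuum model of toluene at B3LYP-D3(BJ)/def2-SVP, in electronic energy, moves the barrier, counted from the reactant at its lowest located minimum, by 0.9 kcal/mol, which counts as about the same.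

Where does the step lead?

The step shows a -18.3 kcal/mol reaction energy in electronic energy between the minima at the two ends of the path at B3LYP-D3(BJ)/def2-SVP in the gas phase. The path has a -23.6 kcal/mol reaction energy in electronic energy between the minima at the two ends of the path at ωB97M-V/def2-TZVP//B3LYP-D3(BJ)/def2-SVP in the gas phase.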